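`[N-:2]=[N+:6]=[O:1].CC(=O)N[C:5](C)=[CH2:8]`

Let us look at the ring in which the bonds change: five atoms, O1, N6, N2, C5 and C8, drawn around the board in that order. We put up the acetamido member as the reaction reads: `[N-:2]=[N+:6]=[O:1].CC(=O)N[C:5](C)=[CH2:8]>>CC(=O)N[C@:5]1(C)[N:2]=[N:6][O:1][CH2:8]1`. The partner `[N-:2]=[N+:6]=[O:1]` brings O1, N6 and N2, and the other partner `[CH2:8]=[C:5](C)NC(C)=O` brings C5 and C8. Two bonds form, O1-C8 and N2-C5, and they close the ring. O1-N6 drops to a single bond, and C8-C5 drops to a single bond as well.

The acetyl member has the same ring and the same three-atom partner; its other partner is `[CH2:8]=[C:5](C)C(C)=O`. One group differs, and it sits on C5, an atom that gains a bond in this step. C5 holds a methyl group in both members, and its other group is acetamido in one and acetyl in the other. The acetamido group reaches C5 through its nitrogen, the acetyl group through its carbonyl carbon. C8, the methylene end, carries no group in either member and stands right next to the change.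

That leaves us with three things to ask. How high is the barrier in each member? What does the swap do to N2-C5, the bond at the carbon carrying the group, and to O1-C8 at the methylene end? And what charge sits on the atoms of those two bonds?

Our convention for the energies: unless something else is named, barriers are counted from the complex of the two partners and given in electronic energy, in the gas phase, at ωB97M-V/def2-TZVP//B3LYP-D3(BJ)/def2-SVP. In the calculation, from the acetyl member to the acetamido member the barrier in electronic energy above the complex of the two partners at ωB97M-V/def2-TZVP//B3LYP-D3(BJ)/def2-SVP in the gas phase goes up by 5.8 kcal/mol, from 30.8 kcal/mol to 36.6 kcal/mol.

Now we put the two transition states side by side, and for that we need our terms: charges are IAO charges and bond orders are Wiberg bond orders in the IAO basis, at B3LYP-D3(BJ)/def2-SVP. Placed on the path, the transition state is central in both members. How long are N2-C5 and O1-C8 in each member, and what sits on O1? The two members are about the same in the O1-C8 distance, the N2-C5 distance and the charge on O1, all at the transition state. We take that as the finding and move on to what differs.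

Take C5, the atom that carries the group. The charge on C5 at the transition state of the acetyl member, -0.03 e, is more negative than that at the transition state of the acetamido member, 0.12 e. Then we cross the forming bond to its other atom: the charge on N2 at the transition state of the acetamido member, -0.21 e, is more negative than that at the transition state of the acetyl member, -0.17 e.

Where does each member end up once the ring is closed? The reaction energy in electronic energy between the minima at the two ends of the path at ωB97M-V/def2-TZVP//B3LYP-D3(BJ)/def2-SVP in the gas phase for the acetamido member, -6.0 kcal/mol, is higher than that for the acetyl member, -7.6 kcal/mol.

That leaves the methylene end of the ring, the atom C8 of the bond O1-C8. The charge on C8 at the transition state of the acetamido member, -0.23 e, is more negative than that at the transition state of the acetyl member, -0.18 e. Does the charge on C8 go along with the barrier in this pair? In this pair the lower barrier in electronic energy above the complex of the two partners at ωB97M-V/def2-TZVP//B3LYP-D3(BJ)/def2-SVP in the gas phase goes with the less negative charge on C8 at the transition state.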